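`O=[C:7]([N:1]=[N+:4]=[N-:2])[C:9]1(c2ccco2)CC1`

The reacting carbon C9 is a ring carbon of a cyclopropane and also bears a furan ring, attached through the furan carbon next to the ring oxygen. Its fourth bond runs to the carbonyl carbon C7, which carries a doubly bonded oxygen and the azide chain N1, N4, N2, with a formal positive charge on N4 and a formal negative charge on N2. The step as drawn is `O=[C:7]([N:1]=[N+:4]=[N-:2])[C:9]1(c2ccco2)CC1>>[N:2]#[N:4].O=[C:7]=[N:1][C:9]1(c2ccco2)CC1`. As drawn, from left to right, this step is a Curtius rearrangement. The left side holds one molecule, an acyl azide. The right side holds two molecules: dinitrogen, built from N2 and N4, and an isocyanate, whose chain of oxygen, C7 and N1 is attached to C9 through N1. C9-N1 is the new bond on the product side. C9-C7 and N1-N4 are gone: C9 passes from C7 to N1, and N4 leaves N1, taking N2 with it. C7-N1, drawn single in the azide, rises to a double bond in the isocyanate, where C7 is doubly bonded to both oxygen and nitrogen. N4-N2, drawn double in the azide, is drawn triple in dinitrogen, and both products carry no formal charges. The two levels differ in how the energy is computed, not in the structures: the geometries are those of B3LYP-D3(BJ)/def2-SVP; each reaction energy is taken between the separate, relaxed molecules of the two sides; electronic energies in the gas phase are used throughout. This step's reaction energy reads -41.4 kcal/mol at B3LYP-D3(BJ)/def2-SVP and -46.7 kcal/mol at B3LYP-D3(BJ)/def2-TZVP, a shift of -5.3 kcal/mol. In this class, with 224 steps counted, the median shift is -4.8 kcal/mol and eight of ten fall between -5.4 kcal/mol and -4.5 kcal/mol; this step, one of those counted, lies inside that span. With a further step of this class in hand, take 4.8 kcal/mol off its reaction energy at B3LYP-D3(BJ)/def2-SVP to estimate the one at B3LYP-D3(BJ)/def2-TZVP, allowing 0.6 kcal/mol, that span's farthest reach from its median; the margin tells how well the one level can stand in for the other in this class, not how accurate either is. For this step the rule yields -41.4 kcal/mol less 4.8 kcal/mol, that is -46.2 kcal/mol; the value computed at B3LYP-D3(BJ)/def2-TZVP is -46.7 kcal/mol, a gap of 0.5 kcal/mol, inside the margin.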